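Groups at the reacting atoms, straight off the drawing, for my own later use: `CC[C:7](C)=[N+:1]=[N-:9].N#CC[CH:5]=[CH2:8]>>CC[C@@:7]1(C)[N:1]=[N:9][CH2:8][C@H:5]1CC#N`. C7, the diazo carbon, carries one methyl group and one ethyl group and has no hydrogen. N1 is the middle nitrogen, with the formal plus charge, and N9 is the terminal nitrogen, with the formal minus charge. On the alkene, C8 is a bare methylene end: two hydrogens, no substituent. C5 carries one hydrogen and a cyanomethyl group. That group is an unlabelled methylene carbon bonded to C5, with the cyano group on that methylene, so the cyano group stands one carbon away from C5 and none of its atoms is labelled.

As drawn, from left to right, this step is a 1,3-dipolar cycloaddition of a diazo compound to an alkene.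

Now the bond changes, read from both sides of the arrow. Two bonds form. C7-C5 joins the diazo carbon to the substituted alkene carbon, and N9-C8 joins the terminal nitrogen to the methylene end. No bond breaks as drawn. C7-N1 drops to a single bond, and C5-C8 drops to a single bond. The two nitrogens are double-bonded to each other on both sides of the arrow, but the formal charges are gone on the product side: N1 and N9 are both neutral as drawn.

The product is a five-membered ring with two adjacent nitrogens in it. Going round it: C7, N1, N9, C8, C5, and back to C7. C7 now has four neighbours: the methyl group, the ethyl group, N1 and C5. C5 has C7, C8, the cyanomethyl group and its one hydrogen. C8 is now a ring methylene between N9 and C5, with its two hydrogens still on it. The methyl and ethyl groups therefore stand on the ring carbon next to the one bearing the cyanomethyl group. Both C7 and C5 are drawn as stereocentres in the product, with their configurations written in. The cyano group, the methyl group and the ethyl group come through the step unchanged as drawn, and nothing leaves: every atom of both reactants is in the product.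

How far a bond has come means the share that it has made of its change in Wiberg bond order between the path's two ends; energies are electronic, at B3LYP-D3(BJ)/def2-SVP, in the gas phase, counted from the complex of the two partners. 16.2 kcal/mol is the barrier, -27.6 kcal/mol the reaction energy. At the saddle point C7-C5 measures 2.29 Å (bond order 0.34) and N9-C8 measures 2.22 Å (bond order 0.33). 34%: so far, on the mean, the two forming bonds have come at the saddle point; over 657 steps of the class, computed alike, the median is 34%, and the middle eight tenths run from 27% to 39%: this step lies inside that span. These steps split at their median reaction energy, -23.3 kcal/mol: the more downhill half has its saddle points at a median of 32%, the other half at 37%: in this class the bonds have come less far at the saddle points of the more downhill steps; this step is of the more downhill half. Beside two other classes computed alike, from the most downhill on, each with its median reaction energy and the median of how far the bonds have come at its saddle points: 120 steps of the kind an epoxidation of an alkene by a peracid (the Prilezhaev reaction): -52.6 kcal/mol, 28%; this step's own class, 657 steps: -23.3 kcal/mol, 34%; 143 steps of the kind a [2+2] cycloreversion of a beta-lactone to a ketene and a carbonyl compound: +25.4 kcal/mol, 62%. A next step of this step's class has 7 points to allow for around the class's median: eight of ten or more of its steps keep within that; less far the more downhill that next step is. For steps of this kind the more reliable ωB97M-V/def2-TZVP puts the reaction energy about 8 kcal/mol lower than B3LYP-D3(BJ)/def2-SVP does, which would make it about -36 kcal/mol for this step. At ωB97M-V/def2-TZVP the median reaction energy for this step's class would be about -31 kcal/mol in place of -23.3 kcal/mol.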